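Student: In `C=C(C)CN(C)CO`, how does one hydrogen shift cut the molecule into two pieces?

Which bonds have to change, and how far has each of them come at the saddle point? Write the step with labels: `C[C:7](=[CH2:5])[CH2:3][N:9](CO)[CH3:2]>>C[C:7]([CH3:5])=[CH2:3].OC[N:9]=[CH2:2]`. In the reactant, N9 bears three carbon groups: the methyl group C2 with its hydrogen H2, the hydroxymethyl group, and the methylene C3. C3 is bonded to C7, and C7 carries a methyl group and the double bond to the terminal methylene C5. On the product side there are two molecules, `C=C(C)C` and `C=NCO`.

Set the two sides next to each other. C5-H2 forms. C2-H2 breaks. N9-C3 breaks, and that is the cut between the two fragments. C2-N9 rises to a double bond, C7-C3 rises to a double bond, and C5-C7 drops to a single bond. Count the atoms involved: H2, C2, N9, C3, C7 and C5 make a ring of six at the transition state, so the hydrogen is handed across that ring from one carbon to another.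

Where does H2 sit between its two carbons, and how stretched is the bond from nitrogen to the allylic carbon? The calculation gives lengths of 1.19 Å for C5-H2 and 1.81 Å for C2-H2 and 1.63 Å for N9-C3 at the transition state.

Lengths of different kinds of bond are awkward to set against each other, and bond orders help here; bond orders are Wiberg bond orders in the IAO basis and charges are IAO charges, at B3LYP-D3(BJ)/def2-SVP on the data set's geometries. On the hydrogen: C5-H2 has made 77% of its change in bond order at the transition state, and C2-H2 has made 78% of its change in bond order. On the cut itself: N9-C3 has made 24% of its change in bond order. Between the hydrogen transfer and the cleavage, the calculation finds that C5-H2 is further along than N9-C3 at the transition state. What of the skeleton in between? The calculation gives a C2-N9 bond order of 1.42 at the transition state, beside a C7-C3 bond order of 1.19 and a C5-C7 bond order of 1.21. Does the saddle point look like one side or the other? Over the whole ring, the three forming and breaking bonds have made 60% of their change in bond order on average, and the saddle point is central.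

Now the energies, with the convention stated once: energies are given in electronic energy at B3LYP-D3/TZVP in the gas phase, unless something else is named, and a barrier is counted from the reactant as the data set optimised it on its own. The saddle point and the energies, at B3LYP-D3/TZVP, come from the RGD1 data set, which assigned the saddle point to this reaction with a trained classifier and reports no path followed from it at a DFT level; ours, on the data set's geometries, are the bond orders and charges, at B3LYP-D3(BJ)/def2-SVP.

How high is the climb? The calculation gives a barrier of 54.0 kcal/mol in electronic energy at B3LYP-D3/TZVP in the gas phase (above the reactant as the data set optimised it on its own). How do the two sides compare? For that the calculation gives a reaction energy of 14.6 kcal/mol in electronic energy at B3LYP-D3/TZVP in the gas phase (between the molecules of the two sides, each as the data set optimised it on its own). And for the way back, where the two fragments join again, the calculation gives a reverse barrier in electronic energy at B3LYP-D3/TZVP in the gas phase (above the separate products, each as the data set optimised it on its own) that comes to 39.3 kcal/mol.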